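`C[C:1]#[N+:10][N-:4]/[CH:3]=[C:7](/C1CC1)[CH3:6]`

I start with what is drawn. C1 carries a methyl group and is triply bonded to N10. N10 bears the plus charge, and N4 bears the minus charge. N4 holds a vinyl group through C3. C7, at the far end of that vinyl group, bears a cyclopropyl ring and the methyl carbon C6, which holds H6.

Here is the step: `C[C:1]#[N+:10][N-:4]/[CH:3]=[C:7](/C1CC1)[CH3:6]>>C/[CH:1]=[N:10]/[N:4]=[CH:3]\[C:7](C1CC1)=[CH2:6]`.

The step drawn here, read from left to right, is a [1,6] shift of hydrogen from a methyl group, cis to the dipole on the far carbon of the vinyl group, to the nitrile carbon of an N-vinyl nitrile imine, giving an azine.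

This shift is one of two rival steps of this nitrile imine, and this calculation does not show it to beat the other, ring closure to a 4H-pyrazole.

Now I read the bonds. H6-C6 breaks, and H6-C1 forms. C6-C7 rises to a double bond, and so does C3-N4. C7-C3 drops to a single bond, and C1-N10 drops from a triple to a double bond.

How high is the barrier, then? Which kind of energy do I quote? From which minimum do I count?

I fix my convention now. Unless something else is named, barriers are counted from the reactant at its lowest located minimum and given in electronic energy, in the gas phase, at ωB97M-V/def2-TZVP//B3LYP-D3(BJ)/def2-SVP.

The calculation places the saddle point at a 26.4 kcal/mol barrier at ωB97M-V/def2-TZVP//B3LYP-D3(BJ)/def2-SVP in the gas phase, in electronic energy, above the reactant at its lowest located minimum.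

Zero-point energy is the next kind to try. Here I write down a 23.9 kcal/mol barrier at ωB97M-V/def2-TZVP//B3LYP-D3(BJ)/def2-SVP in the gas phase, in electronic energy with zero-point energy, above the reactant at its lowest located minimum.

The enthalpy of activation is the enthalpy difference between the transition state and the reactant. For this step I note a 23.0 kcal/mol barrier at ωB97M-V/def2-TZVP//B3LYP-D3(BJ)/def2-SVP in the gas phase, in enthalpy, above the reactant at its lowest located minimum.

Now I turn to free energy. The harmonic treatment gives a 25.5 kcal/mol barrier at ωB97M-V/def2-TZVP//B3LYP-D3(BJ)/def2-SVP in the gas phase, in free energy (harmonic, 1 atm), above the reactant at its lowest located minimum.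

With the low modes after Grimme, I have a 25.2 kcal/mol barrier at ωB97M-V/def2-TZVP//B3LYP-D3(BJ)/def2-SVP in the gas phase, in free energy (low modes after Grimme, 1 atm), above the reactant at its lowest located minimum.

The standard state comes last. The harmonic treatment now gives a 25.5 kcal/mol barrier at ωB97M-V/def2-TZVP//B3LYP-D3(BJ)/def2-SVP in the gas phase, in free energy (harmonic, 1 M), above the reactant at its lowest located minimum.

The Grimme treatment gives a 25.2 kcal/mol barrier at ωB97M-V/def2-TZVP//B3LYP-D3(BJ)/def2-SVP in the gas phase, in free energy (low modes after Grimme, 1 M), above the reactant at its lowest located minimum.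

Where else can the count start? This step has one molecule and no partner. The path has a minimum of its own at the reactant end. From there I count a 21.8 kcal/mol barrier at ωB97M-V/def2-TZVP//B3LYP-D3(BJ)/def2-SVP in the gas phase, in electronic energy, above the minimum at the reactant end of the path.

Where does the step lead? The path ends with a -19.9 kcal/mol reaction energy at B3LYP-D3(BJ)/def2-SVP in the gas phase, in electronic energy, between the minima at the two ends of the path.

It also carries a -27.7 kcal/mol reaction energy at ωB97M-V/def2-TZVP//B3LYP-D3(BJ)/def2-SVP in the gas phase, in electronic energy, between the minima at the two ends of the path.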